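Which bonds have to be made and broken in the step `CCC[Se:9]CCC.C[C:6](=[O:5])[O:3][OH:7]>>CCC[Se:9](CCC)=[O:7].C[C:6]([OH:5])=[O:3]`, and what does each molecule on its two sides consist of? As drawn, from left to right, this step is an oxidation of a selenide to the selenoxide by a peracid.

Two bonds have to be made, Se9-O7 and H7-O5, and two have to be broken, O7-H7 and O7-O3. On the left stand dipropyl selenide `CCC[Se:9]CCC` and peracetic acid `C[C:6](=[O:5])[O:3][OH:7]`. In the selenide, Se9 bears two propyl chains and has no bond to oxygen. In the peracid, C6 carries a methyl group, a double bond to O5 and a single bond to O3. O3 is joined to O7, the outer oxygen of the peroxide link, which is bonded to no carbon and bears H7, the one hydrogen on oxygen in this molecule. On the right stand dipropyl selenoxide `CCC[Se:9](=[O:7])CCC` and acetic acid `C[C:6](=[O:3])[OH:5]`. The new Se9-O7 bond is drawn as a double bond, and O7 stands on Se9 alone, with no bond to hydrogen or to another oxygen. In the acid, the former H7 is bonded to O5, which makes O5 the hydroxyl oxygen, and C6-O5 drops to a single bond. O3-C6 rises to a double bond, and O3 becomes the carbonyl oxygen, with one bond partner left.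

A single level serves throughout, B3LYP-D3(BJ)/def2-SVP in the gas phase, for geometries and harmonic frequencies too; for both reaction energies the reactant side's energy is taken off the product side's: a difference between the separate, relaxed molecules of the two sides; in this class two molecules become two others. The correction of this step is -0.3 kcal/mol: its reaction energy is -25.7 kcal/mol in electronic energy and -26.0 kcal/mol with zero-point energy. Zero-point energy is what vibrations hold even at absolute zero: the correction is the product side's zero-point energy less the reactant side's. Leaving the class aside and counting all 2,071 computed steps in which two molecules become two others, none larger than 23 non-hydrogen atoms, +1.2 kcal/mol is the median correction, and from -0.2 kcal/mol to +1.8 kcal/mol lie four in five; without a class to go by, the estimate is the electronic reaction energy plus 1.2 kcal/mol, give or take 1.4 kcal/mol. A step run backwards has the opposite correction, though, so that estimate holds only for steps like those counted. For the 36 steps counted in this class alone the correction has a median of -0.3 kcal/mol and spans -0.5 kcal/mol to -0.1 kcal/mol in four cases of five; the step told here stands inside that range. To estimate the reaction energy with zero-point energy of a further step of this class, take 0.3 kcal/mol off its electronic reaction energy and allow 0.2 kcal/mol (how far that range reaches from its median); the two margins come from how far the corrections scatter; the error of the level itself is in neither. For this step the coarser estimate is -24.5 kcal/mol, the computed value -26.0 kcal/mol: 1.5 kcal/mol away, outside the coarser rule's margin of 1.4 kcal/mol. The class's rule on this step: -25.7 kcal/mol less 0.3 kcal/mol gives -26.0 kcal/mol, which is the computed value to the tenth; on this step the class's rule is the closer of the two.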